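Notes for future me, on one ring closure. What the forecaster saw was `CC(=O)c1cccc([C:3]#[N+:6][S-:1])c1.CO[CH:8]=[CH2:2]>>CO[C@H:8]1[C:3](c2cccc(C(C)=O)c2)=[N:6][S:1][CH2:2]1`. The forecaster thought that C3 and S1 would act as the two ends of a three-atom unit, with C8 and C2 as the two-atom part. The step drawn here, read from left to right, is a 1,3-dipolar cycloaddition of a nitrile sulfide to an alkene. Partner A is `CC(=O)c1cccc([C:3]#[N+:6][S-:1])c1`, which bears S1, C3 and N6, and partner B is `[CH2:2]=[CH:8]OC`, which bears C2 and C8.

Reading the drawing: C3 stands on an aryl ring, and that ring carries an acetyl group meta to it. N6 is drawn with a positive formal charge and S1 with a negative one. The methoxy group stands on C8, and C2 is the terminal methylene. Two bonds form, C3-C8 and S1-C2, so a five-membered ring closes through S1, N6, C3, C8 and C2. As drawn, C3-N6 is triple on the left and double on the right, and C8-C2 is double on the left and single on the right.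

Now the reasoning from those structures alone. The forecaster reasoned that the methoxy group would make partner B strongly nucleophilic at C2. The forecaster judged the sulfur end to be the softer terminus and mistook it for the more electrophilic one, which in a nitrile sulfide is the carbon end. On that premise, it reasoned that the acetyl group would sharpen the sulfur's supposed electrophilicity and bring the barrier down. The forecaster thought that partner A would be a fragile, high-energy species that reacts fast. It concluded that the transition state should look like the separated molecules, with both forming bonds still long. The transition state was expected to be early. A carbon-sulfur contact should be intrinsically longer than a carbon-carbon one. The forecaster expected S1-C2 to be the longer of the two forming distances at the saddle point.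

Now the calculation, with the height of the climb to begin with. Here barriers are counted from the separated molecules; unless something else is named they are given in electronic energy, in the gas phase, at ωB97M-V/def2-TZVP//B3LYP-D3(BJ)/def2-SVP. The calculation gives a barrier of 12.3 kcal/mol in electronic energy above the separated molecules at ωB97M-V/def2-TZVP//B3LYP-D3(BJ)/def2-SVP in the gas phase. The blind forecast of 10.0 kcal/mol for the barrier in electronic energy above the separated molecules at ωB97M-V/def2-TZVP//B3LYP-D3(BJ)/def2-SVP in the gas phase was 2.3 kcal/mol too low. The saddle point carries a single imaginary frequency of 407i cm-1, and the path has a single stage. The step as a whole comes with a reaction energy in electronic energy between the separate, relaxed molecules of the two sides at ωB97M-V/def2-TZVP//B3LYP-D3(BJ)/def2-SVP in the gas phase that comes to -48.6 kcal/mol.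

Next, the frontier orbitals of the separate partners. Partner A has the HOMO of partner A at -5.9 eV at B3LYP-D3(BJ)/def2-SVP and the LUMO of partner A at -2.4 eV at B3LYP-D3(BJ)/def2-SVP. Partner B has the HOMO of partner B at -6.3 eV at B3LYP-D3(BJ)/def2-SVP and the LUMO of partner B at 0.9 eV at B3LYP-D3(BJ)/def2-SVP. The gap from the HOMO of partner B to the LUMO of partner A at B3LYP-D3(BJ)/def2-SVP, 4.0 eV, is smaller than the gap from the HOMO of partner A to the LUMO of partner B at B3LYP-D3(BJ)/def2-SVP, 6.8 eV.

What about charge? One convention to note down here: charges are IAO charges and bond orders are Wiberg bond orders in the IAO basis, at B3LYP-D3(BJ)/def2-SVP. Partner B has given up 0.03 e of charge at the transition state, and partner A has taken up 0.03 e of charge at the transition state. Atom by atom, the sulfur end shows S1 with a charge of -0.10 e at the reactant end of the path and S1 with a charge of 0.05 e at the transition state. Across from it stands C2 with a charge of -0.39 e at the reactant end of the path, paired with C2 with a charge of -0.34 e at the transition state. At the other forming contact, the aryl-bound carbon appears as C3 with a charge of 0.12 e at the reactant end of the path and C3 with a charge of 0.09 e at the transition state. The methoxy-bearing carbon appears as C8 with a charge of 0.06 e at the reactant end of the path and C8 with a charge of 0.04 e at the transition state.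

On to the geometry of the saddle point. The optimised structure has a C3-C8 distance of 2.20 Å. The forecast of 2.35 Å for C3-C8 was 0.15 Å too long, which counts as a hit. The sulfur contact stands at an S1-C2 distance of 2.66 Å. The forecast of 2.45 Å for S1-C2 was 0.21 Å too short. For the motion across the saddle point, of the stretching of the two forming bonds in the imaginary mode, C3-C8 makes up 71%. The closed ring has a C3-C8 distance of 1.54 Å at the product end of the path and an S1-C2 distance of 1.85 Å.

Last question: how far have the bonds come? The bond order of C3-C8 at the transition state, 0.32, and that of S1-C2, 0.30, are about the same. The two multiple bonds of the drawing stand at a bond order of 2.07 for C3-N6 at the transition state and a bond order of 1.54 for C8-C2. In terms of progress, C3-C8 has made 34% of its change in bond order, and S1-C2 has made 31% of its change in bond order. The two forming bonds have made 32% of their change in bond order on average. The blind forecast that the transition state would be early holds: the transition state is early.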